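Which number do I quote as the barrier of this step, when one saddle point seems to carry several?

Begin with the drawing, `O=C[C:2](C=O)=[S+:3][O-:5].CS[CH:1]=[CH2:6]>>CS[C@@H:1]1[O:5][S:3][C:2](C=O)(C=O)[CH2:6]1`. C2 carries two aldehyde groups and is double-bonded to S3, which carries the formal positive charge and is joined to O5, the atom with the formal negative charge. On the other partner, C1 carries the methylthio group and C6 is the methylene end. Two bonds form, C2-C6 and O5-C1, and a five-membered ring closes. C2-S3 drops to a single bond, and C6-C1 drops to a single bond. The step drawn here, read from left to right, is a 1,3-dipolar cycloaddition of a sulfine (a thiocarbonyl oxide) to an alkene.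

Now your question splits in two. Which kind of energy is meant? And from which zero is the climb counted?

We need one convention to start from: unless something else is named, an energy here is an electronic energy at ωB97M-V/def2-TZVP on geometries from B3LYP-D3(BJ)/def2-SVP in the gas phase and a barrier is counted from the separated molecules. On that footing the step has a barrier of 13.8 kcal/mol at ωB97M-V/def2-TZVP//B3LYP-D3(BJ)/def2-SVP in the gas phase, in electronic energy, above the separated molecules.

Take the kinds of energy in turn, and keep the zero where it is. Zero-point energy comes next, and the step has a barrier of 15.0 kcal/mol at ωB97M-V/def2-TZVP//B3LYP-D3(BJ)/def2-SVP in the gas phase, in electronic energy with zero-point energy, above the separated molecules. The barrier, counted from the separated molecules, rises by 1.2 kcal/mol when electronic energy with zero-point energy takes the place of electronic energy at B3LYP-D3(BJ)/def2-SVP in the gas phase.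

The enthalpy of activation is the difference in enthalpy between the saddle point and the starting state, at a given temperature and constant pressure. For this step the calculation has a barrier of 14.3 kcal/mol at ωB97M-V/def2-TZVP//B3LYP-D3(BJ)/def2-SVP in the gas phase, in enthalpy, above the separated molecules. The barrier, counted from the separated molecules, moves by 0.5 kcal/mol when enthalpy takes the place of electronic energy at B3LYP-D3(BJ)/def2-SVP in the gas phase: the two values count as about the same.

Free energy is the next entry, with a barrier of 28.3 kcal/mol at ωB97M-V/def2-TZVP//B3LYP-D3(BJ)/def2-SVP in the gas phase, in free energy (harmonic, 1 atm), above the separated molecules. A separate treatment of the low modes brings a barrier of 28.9 kcal/mol at ωB97M-V/def2-TZVP//B3LYP-D3(BJ)/def2-SVP in the gas phase, in free energy (low modes after Grimme, 1 atm), above the separated molecules.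

What about the standard state? Its change brings a barrier of 26.4 kcal/mol at ωB97M-V/def2-TZVP//B3LYP-D3(BJ)/def2-SVP in the gas phase, in free energy (harmonic, 1 M), above the separated molecules. With the low modes treated as before, the entry is a barrier of 27.0 kcal/mol at ωB97M-V/def2-TZVP//B3LYP-D3(BJ)/def2-SVP in the gas phase, in free energy (low modes after Grimme, 1 M), above the separated molecules. The barrier, counted from the separated molecules, rises by 12.6 kcal/mol when free energy (harmonic, 1 M) takes the place of electronic energy at B3LYP-D3(BJ)/def2-SVP in the gas phase.

That leaves the starting point of the count. Two partners offer two zeros: the separated molecules, and the complex that they form. Counted from the complex of the two partners the barrier in electronic energy at B3LYP-D3(BJ)/def2-SVP in the gas phase is 13.5 kcal/mol higher than counted from the separated molecules. Keep basis-set superposition in mind: with a double-zeta basis, partners that sit close use each other's basis functions, so the complex and the saddle point both come out a few kcal/mol too low relative to the separated molecules.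

Return now to the convention we began with, and move only the zero. From the complex, the step has a barrier of 21.3 kcal/mol at ωB97M-V/def2-TZVP//B3LYP-D3(BJ)/def2-SVP in the gas phase, in electronic energy, above the complex of the two partners. In free energy, the same zero brings a barrier of 22.4 kcal/mol at ωB97M-V/def2-TZVP//B3LYP-D3(BJ)/def2-SVP in the gas phase, in free energy (harmonic, 1 M), above the complex of the two partners.

And where does the step lead? The step has a reaction energy of -27.9 kcal/mol at ωB97M-V/def2-TZVP//B3LYP-D3(BJ)/def2-SVP in the gas phase, in electronic energy, between the minima at the two ends of the path. The calculation also gives a reaction energy of -27.2 kcal/mol at B3LYP-D3(BJ)/def2-SVP in the gas phase, in electronic energy, between the minima at the two ends of the path.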